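Study note on one step, for rereading later: `C1CC1[N+:9](=[CH2:8])[O-:3].Clc1ccc([C:1]#[CH:2])cc1>>Clc1ccc([C:1]2=[CH:2][O:3][N:9](C3CC3)[CH2:8]2)cc1`.

The forecaster reasoned that the two ends of the dipole would be the unsubstituted carbon C8 and the oxygen O3. The step drawn here, read from left to right, is a 1,3-dipolar cycloaddition of a nitrone to an alkyne. Partner A is `[CH2:8]=[N+:9]([O-:3])C1CC1`, which bears O3, C8 and N9, and partner B is `[CH:2]#[C:1]c1ccc(Cl)cc1`, which bears C1 and C2.

Reading the drawing: N9 carries the cyclopropyl ring, has a double bond to the methylene carbon C8 and a single bond to O3, with a formal plus on nitrogen and a formal minus on oxygen. C1 carries the chlorophenyl ring, C2 carries one hydrogen, and a triple bond joins them. Two bonds form, C8-C1 and O3-C2, and a ring of five atoms closes through C1, C2, O3, N9 and C8. C8-N9 drops to a single bond. C1 and C2 end up joined by a double bond.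

The forecaster reasoned that a carbon-carbon bond at the aryl-bearing C1 would get no strong electronic push, so that the two new bonds should form to a similar extent. It thought C8 would be the more reactive end of the dipole, so C8-C1 should come out slightly shorter than O3-C2 at the transition state. The forecaster judged the alkyne a relatively poor partner for the dipole. It reasoned that losing conjugation with the aryl ring would add some cost, a mistaken premise since the remaining C1-C2 double bond stays conjugated with that ring, and it expected the barrier above the complex of the two partners to carry that supposed cost. The forecaster pictured a moderately exothermic step, and it expected a central transition state.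

Now the calculation, beginning with the geometry of the saddle point. The optimised structure has C8-C1 measuring 2.21 Å at the transition state. The forecast of 2.20 Å for C8-C1 turned out 0.01 Å too short, which counts as a hit. Turning to the carbon-oxygen contact, the saddle point has O3-C2 measuring 2.00 Å. The forecast of 2.25 Å for O3-C2 turned out 0.25 Å too long. For scale, the finished ring has C8-C1 measuring 1.51 Å at the product end of the path and O3-C2 measuring 1.35 Å.

The path runs in one stage, and along the path C8-C1 and O3-C2 change together. A note on terms: by bond order is meant the Wiberg bond order in the IAO basis, by charge the IAO charge, at B3LYP-D3(BJ)/def2-SVP. The two new bonds stand at a C8-C1 bond order of 0.33 at the transition state and an O3-C2 bond order of 0.38. The two forming bonds have made 33% of their change in bond order on average, and the calculation assigns a synchronicity of 0.97 at the transition state. The blind forecast that the transition state would be central does not hold: this is an early transition state. On the flow of charge, partner A has given up 0.07 e of charge at the transition state and partner B has taken up 0.07 e of charge at the transition state.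

Now the energies. The setting, unless another is named: electronic energy with zero-point energy, ωB97M-V/def2-TZVP//B3LYP-D3(BJ)/def2-SVP, the gas phase, with a barrier measured from the complex of the two partners. On the frontier orbitals, the gap from the HOMO of partner A to the LUMO of partner B at B3LYP-D3(BJ)/def2-SVP, 4.8 eV, is smaller than the gap from the HOMO of partner B to the LUMO of partner A at B3LYP-D3(BJ)/def2-SVP, 5.8 eV. Splitting the climb into its parts: the 12.7 kcal/mol of electronic energy to distort partner A, the 11.4 kcal/mol of electronic energy to distort partner B and the electronic interaction energy of -13.7 kcal/mol between them add up to the barrier of 10.4 kcal/mol in electronic energy above the separated molecules at B3LYP-D3(BJ)/def2-SVP in the gas phase. Across the whole step the path carries a reaction energy of -39.1 kcal/mol between the minima at the two ends of the path, in electronic energy with zero-point energy at ωB97M-V/def2-TZVP//B3LYP-D3(BJ)/def2-SVP in the gas phase. Last comes the height of the saddle point over the complex, where the calculation gives a barrier of 19.8 kcal/mol above the complex of the two partners, in electronic energy with zero-point energy at ωB97M-V/def2-TZVP//B3LYP-D3(BJ)/def2-SVP in the gas phase. The blind forecast of 17.5 kcal/mol for the barrier in electronic energy with zero-point energy above the complex of the two partners at ωB97M-V/def2-TZVP//B3LYP-D3(BJ)/def2-SVP in the gas phase turned out 2.3 kcal/mol too low.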